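`C[c:5]1o[c:8](C)[cH:9][cH:3]1.CC(=O)OC[CH:4]=[O:6]`

The ring in which the bonds change has six atoms, C5, C3, C9, C8, O6 and C4, and `C[c:5]1o[c:8](C)[cH:9][cH:3]1.CC(=O)OC[CH:4]=[O:6]>>CC(=O)OC[C@H:4]1[C@:5]2(C)O[C@@:8](C)([CH:9]=[CH:3]2)[O:6]1` shows where each of them comes from. In `C[c:5]1[cH:3][cH:9][c:8](C)o1` the methyl-bearing carbons C5 and C8 flank the ring oxygen, and C3 and C9 join them on the other side. In `CC(=O)OC[CH:4]=[O:6]` C4 and O6 are the aldehyde carbon and its oxygen, and the acetoxymethyl group stands on C4. Two bonds form, C5-C4 and C8-O6. C4-O6 drops to a single bond, C5-C3 and C9-C8 each drop to a single bond, and C3-C9 gains double-bond character. In `CC(=O)OC[C@@H:4]1[O:6][C@:8]2(C)[CH:9]=[CH:3][C@@:5]1(C)O2` C5 and C8 are joined by three bridges: the old ring oxygen, C3-C9 and C4-O6. The transition state is endo, with acetoxymethyl as the reference group.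

The step drawn here, read from left to right, is a hetero-Diels-Alder reaction of a diene with a heterodienophile.

How high is the barrier of this step? Which number answers that, once the kind of energy, the level and the medium are named? In what comes next, the level is ωB97M-V/def2-TZVP//B3LYP-D3(BJ)/def2-SVP in the gas phase, the energies are given in electronic energy and a barrier is counted from the separated molecules, unless something else is named. The calculation places the saddle point at a barrier of 19.6 kcal/mol in electronic energy above the separated molecules at ωB97M-V/def2-TZVP//B3LYP-D3(BJ)/def2-SVP in the gas phase.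

The kind of energy is the first setting to vary. The zero-point correction yields a barrier of 21.3 kcal/mol in electronic energy with zero-point energy above the separated molecules at ωB97M-V/def2-TZVP//B3LYP-D3(BJ)/def2-SVP in the gas phase. The enthalpy of activation is the enthalpy of the saddle point minus that of the separated molecules at the chosen temperature. On that scale the step has a barrier of 20.5 kcal/mol in enthalpy above the separated molecules at ωB97M-V/def2-TZVP//B3LYP-D3(BJ)/def2-SVP in the gas phase. For the free energy, the harmonic treatment puts the step at a barrier of 34.2 kcal/mol in free energy (harmonic, 1 atm) above the separated molecules at ωB97M-V/def2-TZVP//B3LYP-D3(BJ)/def2-SVP in the gas phase. With the low modes handled separately, the step shows a barrier of 35.1 kcal/mol in free energy (low modes after Grimme, 1 atm) above the separated molecules at ωB97M-V/def2-TZVP//B3LYP-D3(BJ)/def2-SVP in the gas phase. For the remaining setting, the standard state, the harmonic treatment yields a barrier of 32.3 kcal/mol in free energy (harmonic, 1 M) above the separated molecules at ωB97M-V/def2-TZVP//B3LYP-D3(BJ)/def2-SVP in the gas phase. The low-mode treatment yields a barrier of 33.3 kcal/mol in free energy (low modes after Grimme, 1 M) above the separated molecules at ωB97M-V/def2-TZVP//B3LYP-D3(BJ)/def2-SVP in the gas phase.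

What happens when the structures stay and the level of theory changes? One set of structures, the saddle point and the minima on both sides as optimised at B3LYP-D3(BJ)/def2-SVP, gives a barrier in electronic energy above the separated molecules in the gas phase of 18.5 kcal/mol at B3LYP-D3(BJ)/def2-SVP, 22.0 kcal/mol at B3LYP-D3(BJ)/def2-TZVP, 20.5 kcal/mol at ωB97X-D/6-311+G(d,p) and 19.6 kcal/mol at ωB97M-V/def2-TZVP. Set against B3LYP-D3(BJ)/def2-SVP, B3LYP-D3(BJ)/def2-TZVP//B3LYP-D3(BJ)/def2-SVP raises the barrier, counted from the separated molecules, by 3.5 kcal/mol; both barriers are in electronic energy in the gas phase. In the same comparison, set against B3LYP-D3(BJ)/def2-SVP, ωB97X-D/6-311+G(d,p)//B3LYP-D3(BJ)/def2-SVP raises the barrier, counted from the separated molecules, by 2.0 kcal/mol; both barriers are in electronic energy in the gas phase.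

Three continuum treatments of the surroundings close the survey. With the first, the barrier, counted from the separated molecules, moves by 0.5 kcal/mol on the way from the gas phase into a conductor-like polarizable continuum model of toluene, at B3LYP-D3(BJ)/def2-SVP, in electronic energy: the two values count as about the same. With the second, the barrier, counted from the separated molecules, rises by 1.6 kcal/mol on the way from the gas phase into the SMD (solvation model based on density) continuum model of toluene, at B3LYP-D3(BJ)/def2-SVP, in electronic energy. With the third, the barrier, counted from the separated molecules, rises by 1.9 kcal/mol on the way from the gas phase into the SMD (solvation model based on density) continuum model of acetonitrile, at B3LYP-D3(BJ)/def2-SVP, in electronic energy.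

Where does the step lead? The path carries a 2.7 kcal/mol reaction energy in electronic energy between the minima at the two ends of the path at ωB97M-V/def2-TZVP//B3LYP-D3(BJ)/def2-SVP in the gas phase. It also shows a 10.6 kcal/mol reaction energy in electronic energy between the minima at the two ends of the path at B3LYP-D3(BJ)/def2-SVP in the gas phase.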